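Here is today's step, so keep your eye on the labels: `[H]/[N:2]=[N:3]\[CH:4](C)[NH2:5]>>C[C-:4]=[N+:3]=[NH:2].[NH3:5]`. The forecaster's first thought was that ammonia would leave from a single carbon, C4.

Read the left side with me. C4 carries a methyl group, the hydrogen H4, the amino nitrogen N5 and the nitrogen N3 of the N3-N2 double bond. On the right side, C4 bears a formal negative charge and N3 a formal positive one, N2 keeps its hydrogen, and H4 has joined N5 in ammonia. What must change? N5-H4 forms, C4-H4 and C4-N5 break, and C4-N3 rises to a double bond.

The forecaster pictured one concerted motion. H4 would slide from C4 onto N5 as C4-N5 stretched and ruptured. What would rescue the carbon left behind? The forecaster reasoned, mistakenly, that a lone pair on N2 would push electron density through N3 onto C4; the lone pair that donates to C4 is N3's own.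

How high should the barrier be? The forecaster argued that two costs would decide it. A hydrogen shift across three centres should be costly, since H4 would have to travel between two atoms already bonded to each other. The angle at H4 was expected to be far from linear. The second cost would be the energy of the whole step. The forecaster judged the step strongly uphill, and it reasoned that the amino group would be a poor leaving group. It concluded that the supposed push from N2 would be too small to make the step cheap. The forecaster guessed a number for the barrier on those grounds.

And the look of the saddle point? The forecaster reasoned that an uphill step should have a transition state resembling the product. It expected C4-N5 to be largely broken at that point, with H4 closer to N5 than to C4. It guessed a length for each bond to H4, and it pictured the transition state as late.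

Now to the calculation. The path runs in one stage. Before any energy, you need one convention: energies are given in electronic energy at ωB97M-V/def2-TZVP//B3LYP-D3(BJ)/def2-SVP in the gas phase, unless something else is named, and a barrier is counted from the minimum at the reactant end of the path. What lies between the two ends? The calculation gives a 33.8 kcal/mol reaction energy in electronic energy between the minima at the two ends of the path at ωB97M-V/def2-TZVP//B3LYP-D3(BJ)/def2-SVP in the gas phase. And the climb to the saddle point? The barrier in electronic energy above the minimum at the reactant end of the path in the gas phase, always with the saddle point and the minima on both sides as optimised at B3LYP-D3(BJ)/def2-SVP, comes to 71.6 kcal/mol at B3LYP-D3(BJ)/def2-SVP, 81.4 kcal/mol at M06-2X/def2-TZVP and 80.8 kcal/mol at ωB97M-V/def2-TZVP. The blind forecast of 58.0 kcal/mol for the barrier in electronic energy above the minimum at the reactant end of the path at ωB97M-V/def2-TZVP//B3LYP-D3(BJ)/def2-SVP in the gas phase came out 22.8 kcal/mol too low.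

Let us stay at that saddle point and measure. Take the bond that H4 must leave. The reactant carries C4-H4 at 1.10 Å at the reactant end of the path, and the saddle point carries C4-H4 at 1.19 Å at the transition state. The forecast of 1.40 Å for C4-H4 came out 0.21 Å too long.

Where has H4 got to on the other side? The finished ammonia has N5-H4 at 1.02 Å at the product end of the path, while the saddle point has N5-H4 at 1.41 Å at the transition state. The forecast of 1.30 Å for N5-H4 came out 0.11 Å too short.

And the third bond? The reactant has C4-N5 at 1.43 Å at the reactant end of the path, and the optimised saddle point has C4-N5 at 2.12 Å at the transition state.

Bonds can also be counted, and here bond orders are Wiberg bond orders in the IAO basis and charges are IAO charges, at B3LYP-D3(BJ)/def2-SVP. Take the charge on the travelling hydrogen: you start with 0.14 e on H4 at the reactant end of the path and reach 0.25 e on H4 at the transition state. For the nitrogen that receives it, you start with -0.53 e on N5 at the reactant end of the path and reach -0.63 e on N5 at the transition state.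

What do the bonds themselves carry at the saddle point? You find an N5-H4 bond order of 0.30, a C4-H4 bond order of 0.60 and a C4-N5 bond order of 0.50. Compare the two breaking bonds: the bond order of C4-H4 at the transition state, 0.60, is larger than that of C4-N5, 0.50. Along the chain of C4 and the two nitrogens, the count gives a C4-N3 bond order of 1.49 at the transition state and an N3-N2 bond order of 1.78.

How far has each bond travelled from one end of the path to the other? N5-H4 has made 31% of its change in bond order, and C4-H4 has made 35% of its change in bond order. The remaining bond comes next: C4-N5 has made 53% of its change in bond order. Set side by side, at the transition state, N5-H4 is less advanced than C4-N5, and at the transition state, C4-N5 is further along than C4-H4. And the three as a group? The three forming and breaking bonds have made 40% of their change in bond order on average at the transition state. The blind forecast that the transition state would be late does not hold: the transition state is early.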